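`C[C:4](=[O:5])[C:7](c1cccnc1)=[C:9]=[O:3].C[CH:10]=[O:6]>>C[C:4]1=[C:7](c2cccnc2)[C:9](=[O:3])[O:6][C@@H:10](C)[O:5]1`

`CC(C)C[C:7]([C:4](C)=[O:5])=[C:9]=[O:3].C[CH:10]=[O:6]>>CC(C)C[C:7]1=[C:4](C)[O:5][C@@H:10](C)[O:6][C:9]1=[O:3]`

One class holds both reactions shown: taken from left to right as drawn, either one is a [4+2] cycloaddition of an alpha-oxoketene with a carbonyl compound to a 1,3-dioxin-4-one.

Acetaldehyde stands on the left-hand side of both the 3-pyridyl member and the isobutyl member, with C10 as its carbonyl carbon and O6 as its carbonyl oxygen. Beside it stands an alpha-oxoketene: the ketene chain runs from C7 through C9 to O3, and C7 carries an acetyl group whose carbonyl unit is C4 and O5. The right-hand side of each reaction is one molecule with a six-membered ring. Read around the ring, its atoms are C4, C7, C9, O6, C10 and O5. Two bonds form, O5-C10 and C9-O6. Three double bonds of the left-hand side are gone: O5-C4 drops to a single bond, C7-C9 drops to a single bond, and C10-O6 drops to a single bond. C4-C7 rises to a double bond. The one changed group is the substituent on C7: a pyridine ring joined through its carbon at position three in the 3-pyridyl member, and an isobutyl group joined through its methylene carbon in the isobutyl member. On the left-hand side, this group sits on the ketene carbon C7, between C4 and C9. On the right-hand side, it sits on the same atom, now a ring atom. C7 is thus an atom whose bonds change. It is next to C9, an end of the new C9-O6 bond, and O5, an end of the new O5-C10 bond, is bonded to C4, the other neighbour of C7.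

Both reaction energies are defined alike: the difference between the separate, relaxed molecules of the two sides, with the left-hand side subtracted; the same structures, those optimised at B3LYP-D3(BJ)/def2-SVP, are used at both levels; lower means more negative or less positive, and a lower member is named only where the two differ by more than 1.0 kcal/mol; neither the kind of energy nor the medium changes: each number is an electronic reaction energy in the gas phase.

At B3LYP/def2-SVP the 3-pyridyl member shows a reaction energy of -30.6 kcal/mol, the isobutyl member one of -29.5 kcal/mol: a difference of 1.1 kcal/mol, and the 3-pyridyl member lies lower.

The 3-pyridyl member's reaction energy at B3LYP-D3(BJ)/def2-SVP amounts to -36.1 kcal/mol, the isobutyl member's to -34.2 kcal/mol: a difference of 1.9 kcal/mol, and the 3-pyridyl member lies lower.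

The difference, the isobutyl member's reaction energy less the 3-pyridyl member's, is what a formal exchange would cost or give: the isobutyl member's reaction forwards together with the 3-pyridyl member's backwards.

The 3-pyridyl member's reaction energy shifts by -5.5 kcal/mol between B3LYP/def2-SVP and B3LYP-D3(BJ)/def2-SVP; the isobutyl member's shifts by -4.7 kcal/mol; the difference was +1.1 kcal/mol and becomes +1.9 kcal/mol: a change of 0.8 kcal/mol.

For 828 counted pairs from 470 reactions of the class, 0.5 kcal/mol is the median size of a difference's change, 5.6 kcal/mol that of a reaction energy's shift; in eight pairs out of ten the change is 1.1 kcal/mol or less; a lower member is named at B3LYP/def2-SVP in 572 pairs; at B3LYP-D3(BJ)/def2-SVP that member stays lower in 503, gives way in 1, and the call is too close in 68; this pair is one of the pairs counted for the class.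

Given a further pair from this class, the difference at B3LYP/def2-SVP is kept as the estimate at B3LYP-D3(BJ)/def2-SVP, with 1.1 kcal/mol either way covering eight cases out of ten; of the 572 ranked pairs the ranking survives in 503; one reaction energy alone shifts by 5.6 kcal/mol in the median, at least double the 0.5 kcal/mol of a difference; whether either level is right in itself, these counts do not say.

Carried over unchanged, this pair's difference would be off by 0.8 kcal/mol, within the 1.1 kcal/mol allowed; at B3LYP/def2-SVP as at B3LYP-D3(BJ)/def2-SVP, the lower reaction energy belongs to the 3-pyridyl member.

How often such an estimate holds was counted on some computed cases of the class; for further cases it may hold less often.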